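I start with the drawing: `C=CC[N+:8](=[CH2:6])[O-:7].CN(C)[CH:4]=[CH2:5]>>C=CC[N:8]1[CH2:6][CH2:5][C@H:4](N(C)C)[O:7]1`. N8 carries the allyl group and a formal positive charge. O7 sits on N8 with a formal negative charge. C6 is a methylene end, double-bonded to N8. On the other molecule, C4 bears the dimethylamino group and C5 is a methylene end. Two bonds must form: C6-C5 and O7-C4. They close one ring of five atoms: N8, C6, C5, C4 and O7. C6-N8 drops to a single bond. C5-C4 drops to a single bond. I take the path as the exo one.

As drawn, from left to right, this step is a 1,3-dipolar cycloaddition of a nitrone to an alkene.

How high should the climb be? The forecaster reasoned that the amino group would make the alkene electron-rich and ease the climb a little. The forecaster thought that the stabilised dipole and the lost conjugation of the alkene would keep the barrier in the usual range. And the energy released? The forecaster reasoned that two new sigma bonds in place of two pi bonds should make the step clearly exothermic. It reasoned that the lost conjugation and the weak nitrogen-oxygen bond would limit the gain.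

Now I need a number. Unless something else is named, barriers are counted from the separated molecules and given in electronic energy, in the gas phase, at ωB97M-V/def2-TZVP//B3LYP-D3(BJ)/def2-SVP. The calculation finds a barrier that comes to 10.0 kcal/mol above the separated molecules, in electronic energy at ωB97M-V/def2-TZVP//B3LYP-D3(BJ)/def2-SVP in the gas phase. The blind forecast of 12.5 kcal/mol for the barrier in electronic energy above the separated molecules at ωB97M-V/def2-TZVP//B3LYP-D3(BJ)/def2-SVP in the gas phase proved 2.5 kcal/mol too high.

I commit to that as my reference and go through the kinds of energy. Zero-point energy comes next, and the saddle point then stands at a barrier that comes to 11.4 kcal/mol above the separated molecules, in electronic energy with zero-point energy at ωB97M-V/def2-TZVP//B3LYP-D3(BJ)/def2-SVP in the gas phase. The enthalpy of activation is the difference in enthalpy between the saddle point and the starting molecules, with zero-point and thermal terms included. For this step I note a barrier that comes to 10.9 kcal/mol above the separated molecules, in enthalpy at ωB97M-V/def2-TZVP//B3LYP-D3(BJ)/def2-SVP in the gas phase. Free energy in the harmonic treatment brings a barrier that comes to 23.8 kcal/mol above the separated molecules, in free energy (harmonic, 1 atm) at ωB97M-V/def2-TZVP//B3LYP-D3(BJ)/def2-SVP in the gas phase. Treating the low modes gives a barrier that comes to 24.7 kcal/mol above the separated molecules, in free energy (low modes after Grimme, 1 atm) at ωB97M-V/def2-TZVP//B3LYP-D3(BJ)/def2-SVP in the gas phase. Now the standard state: here I have a barrier that comes to 21.9 kcal/mol above the separated molecules, in free energy (harmonic, 1 M) at ωB97M-V/def2-TZVP//B3LYP-D3(BJ)/def2-SVP in the gas phase. With the low modes treated as well, I arrive at a barrier that comes to 22.8 kcal/mol above the separated molecules, in free energy (low modes after Grimme, 1 M) at ωB97M-V/def2-TZVP//B3LYP-D3(BJ)/def2-SVP in the gas phase.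

Next I hold the structures and swap the method. Keeping the structures of the saddle point and of the minima on both sides as B3LYP-D3(BJ)/def2-SVP gave them, the barrier in electronic energy above the separated molecules in the gas phase is 4.7 kcal/mol at B3LYP-D3(BJ)/def2-SVP, 8.6 kcal/mol at B3LYP-D3(BJ)/def2-TZVP, 4.0 kcal/mol at PBE0-D3(BJ)/def2-SVP, 10.9 kcal/mol at ωB97X-D/def2-TZVP and 10.0 kcal/mol at ωB97M-V/def2-TZVP. Measured against the geometry's own level, going from B3LYP-D3(BJ)/def2-SVP to B3LYP-D3(BJ)/def2-TZVP//B3LYP-D3(BJ)/def2-SVP, in electronic energy in the gas phase, raises the barrier, counted from the separated molecules, by 3.9 kcal/mol. Likewise, going from B3LYP-D3(BJ)/def2-SVP to PBE0-D3(BJ)/def2-SVP//B3LYP-D3(BJ)/def2-SVP, in electronic energy in the gas phase, moves the barrier, counted from the separated molecules, by 0.7 kcal/mol: the two values count as about the same. And going from B3LYP-D3(BJ)/def2-SVP to ωB97X-D/def2-TZVP//B3LYP-D3(BJ)/def2-SVP, in electronic energy in the gas phase, raises the barrier, counted from the separated molecules, by 6.2 kcal/mol.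

Solvent comes last. Going from the gas phase to a conductor-like polarizable continuum model of toluene at B3LYP-D3(BJ)/def2-SVP, in electronic energy, raises the barrier, counted from the separated molecules, by 1.5 kcal/mol. Then going from the gas phase to the SMD (solvation model based on density) continuum model of toluene at B3LYP-D3(BJ)/def2-SVP, in electronic energy, raises the barrier, counted from the separated molecules, by 1.8 kcal/mol. Switching the solvent, going from the gas phase to a conductor-like polarizable continuum model of acetonitrile at B3LYP-D3(BJ)/def2-SVP, in electronic energy, raises the barrier, counted from the separated molecules, by 2.7 kcal/mol. Finally, going from the gas phase to the SMD (solvation model based on density) continuum model of acetonitrile at B3LYP-D3(BJ)/def2-SVP, in electronic energy, raises the barrier, counted from the separated molecules, by 3.0 kcal/mol.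

Where does the step lead? The path has a reaction energy of -21.5 kcal/mol between the minima at the two ends of the path, in electronic energy at B3LYP-D3(BJ)/def2-SVP in the gas phase. The same path shows a reaction energy of -29.1 kcal/mol between the minima at the two ends of the path, in electronic energy at ωB97M-V/def2-TZVP//B3LYP-D3(BJ)/def2-SVP in the gas phase. The molecules have a reaction energy of -35.4 kcal/mol between the separate, relaxed molecules of the two sides, in electronic energy at ωB97M-V/def2-TZVP//B3LYP-D3(BJ)/def2-SVP in the gas phase. The blind forecast of -27.0 kcal/mol for the reaction energy in electronic energy between the separate, relaxed molecules of the two sides at ωB97M-V/def2-TZVP//B3LYP-D3(BJ)/def2-SVP in the gas phase proved 8.4 kcal/mol too high.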